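Two new bonds have to be made in `C[N-:8][N+:9]#[C:2]c1ccccc1.CO[C:1]#[CH:6]>>CO[c:1]1[c:2](-c2ccccc2)[n:9][n:8](C)[cH:6]1`: C2-C1 and N8-C6. The step drawn here, read from left to right, is a 1,3-dipolar cycloaddition of a nitrile imine to an alkyne. In `C[N-:8][N+:9]#[C:2]c1ccccc1`, N8 carries the methyl group and a formal negative charge, N9 carries a formal positive charge, and C2 carries the phenyl group; N9 and C2 share a triple bond as drawn. In `[CH:6]#[C:1]OC`, C1 carries the methoxy group, C6 carries a hydrogen, and the two carbons share a triple bond. C2 and N8 are the two ends of the chain through N9, so C1, C2, N9, N8 and C6 close up as the five-membered ring of `COc1cn(C)nc1-c1ccccc1`. At the saddle point the reacting atoms form a ring of five atoms. The saddle point and the minima on both sides were optimised at B3LYP-D3(BJ)/def2-SVP, and every other level here is a single point on those geometries. How high is the barrier on these structures, and how far does its number differ from level to level?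

Here the level is B3LYP-D3(BJ)/def2-SVP in the gas phase, energies are told in electronic energy and a barrier is measured from the complex of the two partners, save where something else is named. Taking the dispersion term alone, at B3LYP-D3(BJ)/def2-SVP, in electronic energy, the D3(BJ) dispersion term moves the barrier, counted from the complex of the two partners, by 1.0 kcal/mol: the two values count as about the same. With another functional on the same basis set, going from B3LYP-D3(BJ)/def2-SVP to PBE0-D3(BJ)/def2-SVP//B3LYP-D3(BJ)/def2-SVP, in electronic energy in the gas phase, moves the barrier, counted from the complex of the two partners, by 0.8 kcal/mol: the two values count as about the same. With a change of both functional and basis set, going from B3LYP-D3(BJ)/def2-SVP to M06-2X/def2-TZVP//B3LYP-D3(BJ)/def2-SVP, in electronic energy in the gas phase, raises the barrier, counted from the complex of the two partners, by 3.2 kcal/mol. With one further functional on that new basis set, going from B3LYP-D3(BJ)/def2-SVP to ωB97M-V/def2-TZVP//B3LYP-D3(BJ)/def2-SVP, in electronic energy in the gas phase, raises the barrier, counted from the complex of the two partners, by 1.9 kcal/mol.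

The barriers themselves now stand in the same order of levels. The geometry's own level carries a 10.9 kcal/mol barrier at B3LYP-D3(BJ)/def2-SVP in the gas phase, in electronic energy, above the complex of the two partners. The calculation then has a 9.9 kcal/mol barrier at B3LYP/def2-SVP//B3LYP-D3(BJ)/def2-SVP in the gas phase, in electronic energy, above the complex of the two partners. Next comes a 10.1 kcal/mol barrier at PBE0-D3(BJ)/def2-SVP//B3LYP-D3(BJ)/def2-SVP in the gas phase, in electronic energy, above the complex of the two partners. The same saddle point then carries a 14.1 kcal/mol barrier at M06-2X/def2-TZVP//B3LYP-D3(BJ)/def2-SVP in the gas phase, in electronic energy, above the complex of the two partners. The series closes with a 12.8 kcal/mol barrier at ωB97M-V/def2-TZVP//B3LYP-D3(BJ)/def2-SVP in the gas phase, in electronic energy, above the complex of the two partners.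

How much energy separates the two ends of the path? The order of levels stays as before. Here the series opens with a -109.0 kcal/mol reaction energy at B3LYP-D3(BJ)/def2-SVP in the gas phase, in electronic energy, between the minima at the two ends of the path. Then comes a -109.2 kcal/mol reaction energy at B3LYP/def2-SVP//B3LYP-D3(BJ)/def2-SVP in the gas phase, in electronic energy, between the minima at the two ends of the path. Next stands a -120.4 kcal/mol reaction energy at PBE0-D3(BJ)/def2-SVP//B3LYP-D3(BJ)/def2-SVP in the gas phase, in electronic energy, between the minima at the two ends of the path. After it comes a -108.1 kcal/mol reaction energy at M06-2X/def2-TZVP//B3LYP-D3(BJ)/def2-SVP in the gas phase, in electronic energy, between the minima at the two ends of the path. The series closes with a -111.7 kcal/mol reaction energy at ωB97M-V/def2-TZVP//B3LYP-D3(BJ)/def2-SVP in the gas phase, in electronic energy, between the minima at the two ends of the path.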